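I have a step that splits one molecule in two: how high is its barrier in two kinds of calculation, and what do I allow for on a next step of its kind?

Start with the groups on the reacting atoms, as drawn in `N[N:8](O)[CH2:7][O:9][CH3:3]>>[O:9]=[CH2:7].N[N:8](O)[CH3:3]`: N8 carries an amino group and a hydroxyl group besides C7, and C7 is a methylene carbon joined to O9, which carries the methyl carbon C3. In this step, as in every member of its class, a carbon-nitrogen bond forms, a carbon-nitrogen bond breaks, a carbon-oxygen bond breaks and a carbon-oxygen single bond becomes a double bond; the members are steps that start from one molecule, all from two public data sets and recomputed here. The class takes in which changing bonds share an atom and leaves out all else in a structure; in size the members go up to 10 non-hydrogen atoms.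

The reactant is a single open-chain molecule with no ring, and two molecules come out of the step. C3-O9 breaks and the new bond C3-N8 forms: the methyl group leaves O9 and ends on N8. In the same step C7-N8 breaks and C7-O9 rises to a double bond. One product, `[CH2:7]=[O:9]`, is formaldehyde, with C7 as its carbon and O9 as its oxygen; in the other, `[CH3:3][N:8](N)O`, N8 now bears C3 in place of C7. Each of C3, N8, C7 and O9 stands in two of the changing bonds, and at the saddle point these reacting atoms form a ring of four atoms.

Gas phase, electronic energies, barriers from the minimum at the reactant end of the path; the geometries come from B3LYP-D3(BJ)/def2-SVP. This step's barrier is 66.6 kcal/mol at B3LYP-D3(BJ)/def2-SVP and 70.8 kcal/mol at ωB97M-V/def2-TZVP: it moves by +4.2 kcal/mol. For that change the class's median is +1.0 kcal/mol over 128 steps computed alike; eight of ten lie between -1.4 kcal/mol and +4.9 kcal/mol; this step lies inside that span. A median move of +1.0 kcal/mol is less than the scatter around it: the allowance counts for more than the median; for a next step of this class computed alike, add the class's median to its barrier at B3LYP-D3(BJ)/def2-SVP and allow 3.9 kcal/mol either way for the barrier at ωB97M-V/def2-TZVP: the sum lay that near in eight of ten or more of the steps counted. If nothing is added, this step's barrier at B3LYP-D3(BJ)/def2-SVP is 4.2 kcal/mol off the one at ωB97M-V/def2-TZVP; the class's median added gives a sum of 67.6 kcal/mol, 3.2 kcal/mol away: within the allowance. The 128 steps counted include this step.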